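`CC(=O)[C:6]1=[CH:5][C@H:7](C)[S:2](=O)(=O)[CH2:3]1>>CC(=O)[C:6](/[CH:5]=[CH:7]/C)=[CH2:3].O=[S:2]=O`

`C[C@@H:7]1[CH:5]=[C:6](F)[CH2:3][S:2]1(=O)=O>>C/[CH:7]=[CH:5]/[C:6](F)=[CH2:3].O=[S:2]=O`

Each of the two reactions drawn here, read from left to right, is a cheletropic loss of sulfur dioxide from a 3-sulfolene to a diene.

The one change in constitution between the two starting materials sits on C6: the acetyl member carries an acetyl group there, joined through its carbonyl carbon, and the fluoro member carries a fluorine atom. Nothing else differs, except that the two are drawn with opposite configurations at C7, which has no effect on the barriers. Each ring has five atoms, four carbons and one sulfur. Going round, they run C3, C6, C5, C7, S2, with the ring double bond between C5 and C6. S2 carries two oxygens, C7 carries a methyl group and one hydrogen, and C3 is a methylene carbon.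

In both members two bonds break, C7-S2 and C3-S2, and S2 leaves with its two oxygens. Along the carbon chain, C5-C6 drops to a single bond. C7-C5 rises to a double bond, and so does C6-C3. The changed group stays on C6, a carbon that keeps all three of its neighbours. C6 is bonded directly to C3, which loses its bond to S2, and it stands two bonds from S2 itself. The products are sulfur dioxide and an open-chain diene, with the methyl group on C7 at one end, the methylene C3 at the other, and the acetyl group or fluorine atom on C6.

Electronic energy and the gas phase hold for every barrier here; for either member a barrier is the height above the reactant at its lowest located minimum; two barriers that lie 1.0 kcal/mol or less apart count as too close to call; each structure is the one optimised at B3LYP-D3(BJ)/def2-SVP, whatever the level of its energy. For the acetyl member the barrier at M06-2X/def2-TZVP is 30.8 kcal/mol, for the fluoro member it is 29.4 kcal/mol; the gap is 1.4 kcal/mol, and the lower barrier is the fluoro member's. At ωB97M-V/def2-TZVP the calculation gives 32.9 kcal/mol for the acetyl member and 31.2 kcal/mol for the fluoro member; the fluoro member's is the lower by 1.7 kcal/mol. The barriers move by +2.1 kcal/mol for the acetyl member and by +1.8 kcal/mol for the fluoro member between M06-2X/def2-TZVP and ωB97M-V/def2-TZVP; the gap, the fluoro member's barrier less the acetyl member's, goes from -1.4 kcal/mol to -1.7 kcal/mol: a move of 0.3 kcal/mol. Among 397 counted pairs that 293 reactions of the class form, the sizes of the moves have these medians: 2.1 kcal/mol for a barrier, 0.2 kcal/mol for a gap; for eight of ten gaps the move is 0.4 kcal/mol or less; the order that is called at M06-2X/def2-TZVP, in 240 pairs, stands at ωB97M-V/def2-TZVP in 227, is turned round in none and is too close to call in 13; this pair is one of those counted. With a further pair of the class in view, the gap at ωB97M-V/def2-TZVP is usually found within 0.4 kcal/mol of the gap at M06-2X/def2-TZVP; the barriers themselves move at least twice as far: 2.1 kcal/mol in the median against 0.2 kcal/mol; the 0.4 kcal/mol comes from the spread of the gaps' moves and holds nothing of the error of either level. This pair's own move of the gap, 0.3 kcal/mol, lies within the 0.4 kcal/mol of eight in ten; the order of the two holds, with the fluoro member the lower at M06-2X/def2-TZVP as at ωB97M-V/def2-TZVP.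

How often such an estimate holds was counted on some computed cases of the class; for further cases it may hold less often.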